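I start with the drawing. The reaction is `C[CH2:5][OH:8].CCC[C:3](C1CC1)=[O:1]>>C[CH:5]=[O:8].CCC[C@@H:3](C1CC1)[OH:1]`. On the left, C5 carries a methyl group, H5, a further hydrogen and the oxygen O8, and O8 carries H8. That is the alcohol. Next to it stands the ketone: C3 bears a propyl chain and a cyclopropyl group, and it has a double bond to O1. On the right, C5 has lost H5 and O8 has lost H8. C3 now holds the former H5, and O1 now holds the former H8. The step drawn here, read from left to right, is an uncatalysed transfer of two hydrogens from an alcohol to a carbonyl group.

I write the bond changes down, one by one. H5-C3 forms. H8-O1 forms. H5-C5 breaks. O8-H8 breaks. That makes two bonds that form and two that break. C5-O8 rises to a double bond, and C3-O1 drops to a single bond. H5 moves between two carbons. H8 moves between two oxygens. That much is settled from the structures alone.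

I fix my terms now. What follows is electronic energy at B3LYP-D3(BJ)/def2-SVP in the gas phase, with each barrier counted from the complex of the two partners, wherever nothing else is named. Charges are IAO charges and bond orders are Wiberg bond orders in the IAO basis.

Now the path. I turn to H5 and H8 and the four bonds around them. 1% into the stretch of the path in which the bonds change, the electronic energy at B3LYP-D3(BJ)/def2-SVP in the gas phase stands at 12.1 kcal/mol above the complex of the two partners; H5-C3 is 1.91 Å long (bond order 0.05), H8-O1 is 1.62 Å long (0.11), H5-C5 is 1.10 Å long (0.89), O8-H8 is 0.98 Å long (0.76).

The top is the next thing I pin down. How high does the path go? The calculation gives a barrier that comes to 33.4 kcal/mol above the complex of the two partners, in electronic energy at B3LYP-D3(BJ)/def2-SVP in the gas phase. Beside it stands a barrier that comes to 37.7 kcal/mol above the complex of the two partners, in electronic energy at ωB97M-V/def2-TZVP//B3LYP-D3(BJ)/def2-SVP in the gas phase. Where does the transition state lie? The transition state is reached at 48% of the stretch of the path in which the bonds change. How far have the four bonds come at that point? At the transition state the four forming and breaking bonds stand, on average, at 52% of their change in bond order; under 40% counts as early and over 60% as late, so it is central; the per cent of the stretch measures something else, the place on the way.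

I hold on to that and turn to the sequence. Do the bonds change together or one after the other? Along the path H8-O1 and H5-C3 change together. I take the two hydrogens one at a time. What about the two bonds on H8 at the transition state? At the transition state, H8-O1 and O8-H8 are about equally far along. And the two bonds on H5? At the transition state, H5-C5 and H5-C3 are about equally far along.

I go on past the top and return to the same four bonds, H5-C3, H8-O1, H5-C5 and O8-H8. 94% into the stretch of the path in which the bonds change, the electronic energy at B3LYP-D3(BJ)/def2-SVP in the gas phase stands at 19.3 kcal/mol above the complex of the two partners; H5-C3 is 1.11 Å long (bond order 0.85), H8-O1 is 0.98 Å long (0.77), H5-C5 is 1.78 Å long (0.08), O8-H8 is 1.67 Å long (0.10). From the point at 94% of that stretch the energy has 12.2 kcal/mol yet to fall to the minimum at the product end of the path. The step comes out with a 7.1 kcal/mol reaction energy between the minima at the two ends of the path, in electronic energy at B3LYP-D3(BJ)/def2-SVP in the gas phase.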